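The forecaster saw the two drawn structures, the labelled atoms, the bonds that change and the conditions of the calculation; it saw no energy, no length and no bond order. The reactant is `COC[C:6]([S:5][CH2:8][CH:9]=[CH2:3])=[CH2:2]` and the product is `COC[C:6](=[S:5])[CH2:2][CH2:3][CH:9]=[CH2:8]`. In the reactant, S5 links the allyl carbon C8 to the vinyl carbon C6, and C6 also carries a methoxymethyl group. On the way to the product C2-C3 forms and S5-C8 breaks. As drawn, C6-S5 rises to a double bond, C8-C9 rises to a double bond, C2-C6 drops to a single bond, and C9-C3 drops to a single bond. The six atoms S5, C6, C2, C3, C9 and C8 are thus the ones that can close a cycle in this step.

From these structures the forecaster reasoned that a single bond between carbon and sulfur is long and weak. It reasoned further that a soft, polarisable sulfur should support partial bonding over a long distance, so that S5-C8 could be stretched at small cost. The forecaster thought the new double bond between carbon and sulfur to be weaker than a carbonyl bond would be, so that the step should release only a mild amount of energy. On this ground it expected a transition state near the middle of the path. The barrier was expected to lie below that of the oxygen analogue. The forecaster judged the methoxymethyl group on C6 to be an ordinary alkyl-type substituent outside the reacting pi system, which should shift the barrier only slightly. For the geometry, the forecaster pictured C2-C3 as stretched beyond an ordinary single bond, and it expected S5-C8 to be long as well.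

The optimised saddle point is a ring of six reacting atoms in a chair shape, with a single imaginary frequency of 395i cm-1. The first question is the distance across the closing end of this ring, and the structure has C2-C3 measuring 2.12 Å at the transition state. The forecast of 2.25 Å for C2-C3 came out 0.13 Å too long, which counts as a hit. At the opposite end of the ring stands the sulfur, with S5-C8 measuring 2.35 Å. On this second distance, the forecast of 2.45 Å for S5-C8 came out 0.10 Å too long, which counts as a hit.

How far the bonding has changed at this point is a matter of bond orders; bond orders are Wiberg bond orders in the IAO basis and charges are IAO charges, at B3LYP-D3(BJ)/def2-SVP. The calculation finds a C2-C3 bond order of 0.43 at the transition state and an S5-C8 bond order of 0.45. Set against the two ends of the path, C2-C3 has covered 44% of the way to its product bond order, and S5-C8 has covered 52% of the way to its product bond order. On average the two forming and breaking bonds stand at 48% of their change in bond order. As to the place of the saddle point on the path, the blind forecast that the transition state would be central holds: the transition state is central.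

The height of the saddle point remains. For the energies a convention is needed: unless something else is named, an energy here is an electronic energy at ωB97X-D/def2-TZVP on geometries from B3LYP-D3(BJ)/def2-SVP in the gas phase, and a barrier is counted from the minimum at the reactant end of the path. The ends of the path are separated by a -6.1 kcal/mol reaction energy in electronic energy between the minima at the two ends of the path at ωB97X-D/def2-TZVP//B3LYP-D3(BJ)/def2-SVP in the gas phase. The climb from the reactant is a barrier in electronic energy above the minimum at the reactant end of the path at ωB97X-D/def2-TZVP//B3LYP-D3(BJ)/def2-SVP in the gas phase that comes to 24.9 kcal/mol. The blind forecast of 26.0 kcal/mol for the barrier in electronic energy above the minimum at the reactant end of the path at ωB97X-D/def2-TZVP//B3LYP-D3(BJ)/def2-SVP in the gas phase came out 1.1 kcal/mol too high, which counts as a hit.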